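Exam question: in the step `COC(=O)[C:2]#[N+:8][S-:4].CC(C)(C)C(=O)[CH:6]=[CH2:1]>>COC(=O)[C:2]1=[N:8][S:4][CH2:1][C@@H:6]1C(=O)C(C)(C)C`, which bonds change, and how high is the barrier?

C2-C6 and S4-C1 have to be made. C2-N8 drops to a double bond, and C6-C1 drops to a single bond. Two bonds form, then, and no bond is lost outright.

Take the sulfur-bearing partner. Its reacting part is a chain of three atoms, C2, N8 and S4: C2 is triply bonded to N8, and N8 is singly bonded to S4. N8 bears a formal positive charge and S4 a formal negative charge. C2 carries the methyl ester group. The two ends of this chain, C2 and S4, take up the new bonds; N8 in the middle takes none.

The other partner holds the double bond C6-C1. C1 is the methylene end of the vinyl group. C6 carries one hydrogen and the carbonyl carbon of the ketone, whose other side is a tert-butyl group.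

Each end of the chain bonds to one end of the double bond: the carbon end C2 bonds to C6, which bears the ketone, and the sulfur end S4 bonds to C1, the methylene end. The two molecules are thereby joined into a five-membered ring, read round as C2, N8, S4, C1, C6. In the product as drawn, C2 is doubly bonded to N8 and keeps the ester group, N8 stays singly bonded to S4, C1 is a methylene group between S4 and C6, and C6 is a stereocentre carrying the ketone group. The product is drawn with no charged atom. The carbonyl groups of ester and ketone stand as they did in the partners.

Each number in a solvent rests on single points at the gas-phase geometries, in electronic energy at B3LYP-D3(BJ)/def2-SVP, and is set against the gas phase; the barrier is counted from the complex of the two partners; up to 0.5 kcal/mol counts as about the same. The calculation finds a barrier of 11.7 kcal/mol in the gas phase. In acetonitrile the conductor-like model lowers the barrier by 0.9 kcal/mol and SMD lowers it by 0.3 kcal/mol: the second counts as about the same as in the gas phase. In toluene the conductor-like model lowers the barrier by 0.4 kcal/mol and SMD raises it by 0.3 kcal/mol: both count as about the same as in the gas phase. Acetonitrile and toluene leave the barrier about where the other does, 0.5 kcal/mol apart, both in the conductor-like model. The charges are IAO charges. The labelled atoms are, as drawn, C2, N8 and S4 of the three-atom chain and C6 and C1 of the vinyl group: at them C2-C6 and S4-C1 form, C2-N8 drops to a double bond and C6-C1 drops to a single bond. Signs aside, the labelled atoms bear 0.21 e more charge at the transition state than at the reactant end of the path. Of every 100 steps computed alike whose labelled atoms bear over 0.10 e more charge, signs aside, at the transition state, acetonitrile in the conductor-like model lowers the barrier in 64, leaves it about the same in 20 and raises it in 16: this step is one of the 64 with the lower barrier; in SMD acetonitrile leaves this step's barrier about the same.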